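On seeing the two structures, the forecaster pictured an exchange through four centres. The players are these: partner A is `[H]/[N:5]=[CH:8]\C=C`, which bears N5 and C8, and partner B is `C=[N:1][NH:7]C`, which bears N1 and N7. In partner A, N5 is double-bonded to C8, and C8 carries the vinyl group. In partner B, N1 is joined to N7 by a single bond, N1 is double-bonded to a methylene end, and N7 carries the methyl group. N7-N1 breaks, N7-C8 and N1-N5 are the new bonds, and C8-N5 drops to a single bond. The reacting atoms N1, N7, C8 and N5 form a ring of four atoms at the transition state.

What would such a step cost? The forecaster reasoned that a sigma bond adding across a pi bond through a four-membered array would be electronically unfavourable under thermal conditions. It reasoned that the cleavage of N7-N1 would go uncompensated until the two new bonds were largely made. The forecaster expected the polarity of the partners to soften this somewhat. It judged that effect minor against the four-centre array itself. From these thoughts the forecaster inferred its figure for the barrier.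

What would the transition state look like? The forecaster expected N7-N1 to be stretched appreciably beyond a normal single bond. It expected the forming N1-N5 to be longer still. The forecaster judged that breaking and making would have come about equally far, and that the transition state would be central.

How high is the climb in the calculation? Barriers are counted from the separated molecules; unless something else is named they are given in electronic energy, in the gas phase, at ωB97M-V/def2-TZVP//B3LYP-D3(BJ)/def2-SVP. The climb has three parts: the energy to distort each partner and the interaction between them. The electronic distortion energy of partner A at B3LYP-D3(BJ)/def2-SVP in the gas phase, 43.2 kcal/mol, is smaller than that of partner B, 47.1 kcal/mol. The 43.2 kcal/mol of electronic energy to distort partner A, the 47.1 kcal/mol of electronic energy to distort partner B and the electronic interaction energy of -19.6 kcal/mol between them add up to the barrier of 70.7 kcal/mol in electronic energy above the separated molecules at B3LYP-D3(BJ)/def2-SVP in the gas phase. The calculation's final answer for the climb is a 74.5 kcal/mol barrier in electronic energy above the separated molecules at ωB97M-V/def2-TZVP//B3LYP-D3(BJ)/def2-SVP in the gas phase. The blind forecast of 52.0 kcal/mol for the barrier in electronic energy above the separated molecules at ωB97M-V/def2-TZVP//B3LYP-D3(BJ)/def2-SVP in the gas phase came out 22.5 kcal/mol too low.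

And the distances at the saddle point? The new bond to C8 stands with an N7-C8 distance of 1.51 Å at the transition state beside an N7-C8 distance of 1.45 Å at the product end of the path. The bond that breaks starts from an N7-N1 distance of 1.34 Å at the reactant end of the path and reaches an N7-N1 distance of 1.74 Å at the transition state. The forecast of 1.80 Å for N7-N1 came out 0.06 Å too long, which counts as a hit. The remaining new bond comes with an N1-N5 distance of 1.34 Å at the product end of the path and an N1-N5 distance of 2.03 Å at the transition state. The forecast of 1.90 Å for N1-N5 came out 0.13 Å too short, which counts as a hit.

What do the frontier orbitals of the two partners look like? Partner A brings the HOMO of partner A at -7.2 eV at B3LYP-D3(BJ)/def2-SVP and the LUMO of partner A at -1.6 eV at B3LYP-D3(BJ)/def2-SVP. Partner B brings the HOMO of partner B at -5.9 eV at B3LYP-D3(BJ)/def2-SVP and the LUMO of partner B at 0.2 eV at B3LYP-D3(BJ)/def2-SVP. The gap from the HOMO of partner A to the LUMO of partner B at B3LYP-D3(BJ)/def2-SVP, 7.5 eV, is larger than the gap from the HOMO of partner B to the LUMO of partner A at B3LYP-D3(BJ)/def2-SVP, 4.3 eV.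

Where has the charge gone by the saddle point? Bond orders are Wiberg bond orders in the IAO basis and charges are IAO charges, at B3LYP-D3(BJ)/def2-SVP. Partner A has taken up 0.15 e of charge at the transition state, and partner B has given up 0.15 e of charge at the transition state. Partner A shows N5 with a charge of -0.42 e at the reactant end of the path, and next comes N5 with a charge of -0.56 e at the transition state. Partner B shows N7 with a charge of -0.21 e at the reactant end of the path, and next comes N7 with a charge of -0.10 e at the transition state.

How far has each bond come? The optimised structure carries a bond order of 0.87 for N7-C8, a bond order of 0.47 for N1-N5 and a bond order of 0.65 for N7-N1. N7-C8 stands at 86% of its change in bond order; N1-N5 stands at 41% of its change in bond order; N7-N1 stands at 45% of its change in bond order. N7-C8 is further along than N1-N5 at the transition state. On average the three forming and breaking bonds stand at 57% of their change in bond order at the transition state. The blind forecast that the transition state would be central holds: the transition state is central.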